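Student: when methoxyamine and acetaldehyde combine so that the methyl group changes oxygen, how does the path run and how high is the climb?

Tutor: Start with what the drawings show. The first partner is `N[O:7][CH3:3]`. Its oxygen O7 sits between an amino group and the methyl carbon C3. The second partner is `C[CH:8]=[O:6]`. Its carbonyl carbon C8 carries a methyl group and a hydrogen, and it is doubly bonded to O6. The product is `C[C@H:8]([O:6][CH3:3])[O:7]N`. Comparing the two sides, O7-C8 forms, C3-O6 forms, and C3-O7 breaks. The carbonyl bond C8-O6 drops to a single bond. The reacting atoms C3, O6, C8 and O7 make a ring of four atoms at the transition state.

Now to what one would expect from these structures alone. A forecaster reasoned that the methyl carbon would have to pass between two oxygens that cannot take opposite sides of it. It reasoned that such a transfer across a four-atom ring should be costly, and it expected the neighbouring groups to offer no help. The forecaster saw no proton to shuttle, so it expected the whole event to stay with the four heavy atoms. It thought that O7 would begin to bind C8, that negative charge would then build on O6, and that this charge should pull the methyl group across. For that reason it guessed that O7-C8 would change before C3-O6. The forecaster pictured the methyl group about midway between the oxygens at the top, so the transition state should be central. It also expected a single transition state and a path in one stage.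

Let us walk the path. Two conventions come before anything else: barriers are counted from the complex of the two partners; unless something else is named they are given in electronic energy, in the gas phase, at B3LYP-D3(BJ)/def2-SVP. Also, bond orders are Wiberg bond orders in the IAO basis.

Look at the reactant end, where the methyl carbon is still attached to O7 and the aldehyde lies beside it: at 2% of the stretch of the path in which the bonds change the electronic energy at B3LYP-D3(BJ)/def2-SVP in the gas phase is 11.6 kcal/mol above the complex of the two partners, with O7-C8 at 2.10 Å (bond order 0.14), C3-O6 at 2.62 Å (0.01), C3-O7 at 1.43 Å (0.95).

The next thing to ask is where the top lies and how tall it is. In the calculation, the transition state lies at 62% of the stretch of the path in which the bonds change. There the climb comes out as a barrier of 65.3 kcal/mol in electronic energy above the complex of the two partners at B3LYP-D3(BJ)/def2-SVP in the gas phase. A single-point energy on the same geometry gives a barrier of 67.8 kcal/mol in electronic energy above the complex of the two partners at ωB97M-V/def2-TZVP//B3LYP-D3(BJ)/def2-SVP in the gas phase. On the height, the blind forecast of 48.0 kcal/mol for the barrier in electronic energy above the complex of the two partners at B3LYP-D3(BJ)/def2-SVP in the gas phase came out 17.3 kcal/mol too low.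

What about the position of that top? The blind forecast that the transition state would be central holds: judged by how far the bond changes have come, the transition state is central.

Now turn to the product end and look at where the methyl carbon stands relative to the two oxygens: at 97% of the stretch of the path in which the bonds change the electronic energy at B3LYP-D3(BJ)/def2-SVP in the gas phase is 28.8 kcal/mol above the complex of the two partners, with O7-C8 at 1.43 Å (bond order 0.92), C3-O6 at 1.62 Å (0.88), C3-O7 at 2.27 Å (0.04).

Concerning the form of the profile between these two ends, the blind forecast that the path would run in one stage holds: the path has a single stage.

That leaves the sequence of the two new bonds. The forecast that O7-C8 would change before C3-O6 along the path has the numbers leaning in its favour: the bond orders and lengths near the two ends put O7-C8 ahead, though not by enough on every measure for a firm call.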